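What could the forecaster see, and what not? It could see the drawn structures, the bonds that change and the setting of the calculation; it could see no number. The reactant is `C[N:3](O)[CH:2](C)[O:5][C:1](=O)O`. The products are `C[CH:2]=[O:5]` and `C[N:3](O)[C:1](=O)O`. Between these pictures N3-C1 forms, C1-O5 breaks and C2-N3 breaks. The reacting atoms N3, C2, O5 and C1 make a ring of four atoms at the transition state.

How high should the barrier be? The forecaster reasoned that a four-membered cyclic arrangement is geometrically awkward for the attack of N3 on C1. It argued that one lone pair on N3 would have to serve two tasks at once. The forecaster thought that the hydroxyl group on N3 would make the nitrogen a weaker nucleophile, and it thought that the hydroxyl group on C1 would give no help. A high barrier was therefore expected.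

How long should the two breaking bonds be at the saddle point? The forecaster mistakenly judged C1-O5 to be the weaker of the two, though in the reactant this acyl-oxygen bond is the stronger, and expected a clear stretch there. For C2-N3 it reasoned that carbon-nitrogen bonds are longer, so it expected an even greater distance. The forecaster pictured a geometry without bias toward either side, and it concluded that the transition state would be central.

What has to be known before any number can be weighed? Whose numbers they are, and of what kind.

The RGD1 data set gives the saddle point and the energies: electronic energies at B3LYP-D3/TZVP in the gas phase, each side as the set optimised it, each molecule on its own. Ours, on the set's geometries, are the bond orders (Wiberg, IAO basis) and the IAO charges, at B3LYP-D3(BJ)/def2-SVP. The set assigned the saddle point to this reaction with a trained classifier, and it reports no path followed from it at a DFT level.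

The geometry comes before the energies. For the acyl-oxygen bond the optimised saddle point has a C1-O5 distance of 2.03 Å at the transition state. The forecast of 1.95 Å for C1-O5 is 0.08 Å shorter than the calculated value and counts as a hit. What of the carbon-nitrogen bond that breaks? The same structure shows a C2-N3 distance of 1.70 Å. On that second length, the forecast of 2.05 Å for C2-N3 is 0.35 Å longer than the calculated value. The new bond appears with an N3-C1 distance of 1.55 Å.

A length alone does not say how much of a bond remains, and the bond orders speak to that: the bond order of C1-O5 at the transition state, 0.26, is smaller than that of C2-N3, 0.63. The forming bond carries an N3-C1 bond order of 0.79 at the transition state, and the carbon-oxygen bond of the coming aldehyde has a C2-O5 bond order of 1.26.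

How far has each bond come, taken as a share of its own change? C1-O5 has made 75% of its change in bond order, and C2-N3 has made 36% of its change in bond order. N3-C1 has made 67% of its change in bond order. Set side by side, C1-O5 is further along than C2-N3 at the transition state, and at the transition state, N3-C1 is further along than C2-N3. How evenly the shares are spread is given by a synchronicity of 0.81 at the transition state. The three forming and breaking bonds have made 60% of their change in bond order on average at the transition state. As to where the saddle point lies between the two sides, the blind forecast that the transition state would be central holds: the transition state is central.

Now the energies. The step has a reaction energy of 11.8 kcal/mol. For the way back there is a 28.4 kcal/mol reverse barrier above the separate products. In the forward direction the calculation finds a barrier above the reactant that comes to 40.2 kcal/mol. The blind forecast of 37.0 kcal/mol for the barrier lies 3.2 kcal/mol under the calculated value.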